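The forecaster in this case saw the structures, the bonds that change, the level, the medium and what was asked; it saw no number from the calculation. What lay outside its view was the height of the barrier, the lengths of the bonds at the transition state, and the place of that transition state on the path.

The step as drawn is `[BH3-:3][NH3+:6].Clc1cccc([N:2]=[CH2:8])c1>>[BH2:3][NH2:6].Clc1cccc([NH:2][CH3:8])c1`. The step drawn here, read from left to right, is a transfer of two hydrogens from an amine borane to an imine. Partner A is `[BH3-:3][NH3+:6]`, which bears H6, B3, N6 and H3, and partner B is `[CH2:8]=[N:2]c1cccc(Cl)c1`, which bears N2 and C8. In partner A, boron B3 and nitrogen N6 are joined to each other and carry opposite formal charges, with H3 on B3 and H6 on N6. In partner B, the imine nitrogen N2 bears the aryl ring and the imine carbon C8 is a methylene end, and the ring has a chlorine meta to N2. Two bonds form, H6-N2 and H3-C8, and two break, H6-N6 and B3-H3; C8-N2 drops to a single bond. For the discussion below, by bond order is meant the Wiberg bond order in the IAO basis, by charge the IAO charge, at B3LYP-D3(BJ)/def2-SVP.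

The forecaster pictured both hydrogens travelling in one passage, H3 from B3 to C8 and H6 from N6 to N2. The forecaster reasoned that opposite partial charges on the two hydrogens should hold the reacting atoms in a well organised cycle. It reasoned that delivery of H3 to the open carbon C8 should lead, and that H6 should lag somewhat. The forecaster thought the chlorine would help the delivery to C8 and would slightly retard the proton step at N2, so the net effect on the barrier should be small. The forecaster expected a barrier above the complex of the two partners from what it thought typical of such transfers, and it guessed a single value. The forecaster argued that B3-H3 should be noticeably stretched at the transition state but unbroken. It assumed that H6-N2 would still be long there, on account of the lag of the proton. The forecaster judged the geometry to be roughly midway along the path, and it concluded that the transition state would be central.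

Now the computed geometry. On the boron side, the path opens with a B3-H3 distance of 1.23 Å at the reactant end of the path and passes through a B3-H3 distance of 1.37 Å at the transition state. The forecast of 1.35 Å for B3-H3 proved 0.02 Å too short, which counts as a hit. On the imine nitrogen, the optimised structures set an H6-N2 distance of 1.01 Å at the product end of the path beside an H6-N2 distance of 1.46 Å at the transition state. The forecast of 1.45 Å for H6-N2 proved 0.01 Å too short, which counts as a hit. The bond between H6 and N6 appears with an H6-N6 distance of 1.04 Å at the reactant end of the path and an H6-N6 distance of 1.16 Å at the transition state. At the imine carbon, the calculation has an H3-C8 distance of 1.45 Å and an H3-C8 distance of 1.11 Å at the product end of the path.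

With the geometry in hand, the question turns to energy. Here the level is ωB97M-V/def2-TZVP//B3LYP-D3(BJ)/def2-SVP in the gas phase, energies are told in electronic energy and a barrier is measured from the complex of the two partners, save where something else is named. How high is the climb? In the calculation, on the geometries optimised at B3LYP-D3(BJ)/def2-SVP, the saddle point's and those of the minima on both sides, the barrier in electronic energy above the complex of the two partners in the gas phase comes to 13.3 kcal/mol at B3LYP-D3(BJ)/def2-SVP, 15.3 kcal/mol at B3LYP-D3(BJ)/def2-TZVP, 16.2 kcal/mol at M06-2X/def2-TZVP, 11.7 kcal/mol at PBE0-D3(BJ)/def2-TZVP and 18.8 kcal/mol at ωB97M-V/def2-TZVP. The blind forecast of 22.0 kcal/mol for the barrier in electronic energy above the complex of the two partners at ωB97M-V/def2-TZVP//B3LYP-D3(BJ)/def2-SVP in the gas phase proved 3.2 kcal/mol too high. The step from end to end comes to a -30.4 kcal/mol reaction energy at ωB97M-V/def2-TZVP//B3LYP-D3(BJ)/def2-SVP in the gas phase, in electronic energy, between the minima at the two ends of the path.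

What does it cost to bring the partners into the shape of the saddle point? The electronic distortion energy of partner A at B3LYP-D3(BJ)/def2-SVP in the gas phase, 19.5 kcal/mol, is larger than that of partner B, 9.1 kcal/mol. The distorted pair meets with an electronic interaction energy of -28.0 kcal/mol between the two distorted partners at the transition state at B3LYP-D3(BJ)/def2-SVP in the gas phase. How do the frontier orbitals of the two partners stand? The gap from the HOMO of partner A to the LUMO of partner B at B3LYP-D3(BJ)/def2-SVP, 5.9 eV, is smaller than the gap from the HOMO of partner B to the LUMO of partner A at B3LYP-D3(BJ)/def2-SVP, 6.7 eV.

The next question concerns the charge on each partner at the saddle point. Partner A has given up 0.21 e of charge at the transition state, and partner B has taken up 0.21 e of charge at the transition state. Boron carries -0.36 e on B3 at the reactant end of the path and then -0.20 e on B3 at the transition state.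

Bond orders give a second view of the same structure. The forming bonds stand with a bond order of 0.30 for H6-N2 and a bond order of 0.39 for H3-C8. The breaking bonds stand with a bond order of 0.60 for H6-N6 and a bond order of 0.55 for B3-H3. The skeleton carries a bond order of 1.41 for C8-N2 and a bond order of 0.91 for B3-N6.

How far has each bond come? H6-N2 has made 25% of its change in bond order, and H6-N6 has made 25% of its change in bond order. H3-C8 has made 42% of its change in bond order, and B3-H3 has made 44% of its change in bond order. The four forming and breaking bonds have made 34% of their change in bond order on average, with a synchronicity of 0.83 at the transition state. The blind forecast that the transition state would be central does not hold: the transition state is early.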